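Let us start with what the drawings show. The methyl member is `C/[C:1](N)=[N:7]\[CH:8]=[CH:4]\C` and the hydroxy member is `C/[C:1](N)=[N:7]\[CH:8]=[CH:4]\O`. In both, C1 carries a methyl group and an amino group and is double-bonded to N7. N7 is joined to C8, and C8 is double-bonded to C4. The group that varies sits on C4 itself, one of the two atoms that get a new bond. The ring closes when C1-C4 forms. In the products, `C[CH:4]1[CH:8]=[N:7][C:1]1(C)N` and `C[C:1]1(N)[N:7]=[CH:8][CH:4]1O`, C8-C4 drops to a single bond, C8-N7 rises to a double bond, and C1-N7 drops to a single bond. The reacting atoms form a ring of four at the transition state in both cases.

What would one expect from these structures alone? The forecaster reasoned that the hydroxy group would feed its lone pair into the neighbouring double bond and stabilise the open chain. It thought that this would leave C4 depleted of electron density. The forecaster judged that C1, with its two nitrogen neighbours, would be positively polarised as well, so that the new bond would have to join two mismatched ends. It reasoned that C4 would have to twist away from the chain on closing, and that a strong donor would give up more stabilisation in doing so than a methyl group would. The forecaster therefore expected the methyl member to have the lower barrier, by a clear margin.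

Before any energy goes on the board, our convention: unless something else is named, an energy here is an electronic energy at ωB97M-V/def2-TZVP on geometries from B3LYP-D3(BJ)/def2-SVP in the gas phase, and a barrier is counted from the minimum at the reactant end of the path. On the ordering of the two barriers, the blind forecast that the methyl member would have the lower barrier does not hold: the barrier in electronic energy above the minimum at the reactant end of the path at ωB97M-V/def2-TZVP//B3LYP-D3(BJ)/def2-SVP in the gas phase for the methyl member, 39.1 kcal/mol, is higher than that for the hydroxy member, 34.6 kcal/mol. The barrier in electronic energy above the minimum at the reactant end of the path at ωB97M-V/def2-TZVP//B3LYP-D3(BJ)/def2-SVP in the gas phase of the hydroxy member lies 4.5 kcal/mol below that of the methyl member. As for the size of the gap, the blind forecast of 3.0 kcal/mol for the gap by which the methyl member would lie below the other, both barriers taken in electronic energy above the minimum at the reactant end of the path at ωB97M-V/def2-TZVP//B3LYP-D3(BJ)/def2-SVP in the gas phase, came out 7.5 kcal/mol too large.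

Now we look at the two transition states, beginning with the bond at the substituted carbon. A word on terms: by bond order is meant the Wiberg bond order in the IAO basis, at B3LYP-D3(BJ)/def2-SVP. For the new bond, the share of its change in bond order that C1-C4 has made at the transition state of the methyl member, 50%, and that at the transition state of the hydroxy member, 49%, are about the same. On the position along the path, the transition state is central in both members. Then we ask where each step ends: the reaction energy in electronic energy between the minima at the two ends of the path at ωB97M-V/def2-TZVP//B3LYP-D3(BJ)/def2-SVP in the gas phase for the methyl member, 13.0 kcal/mol, is higher than that for the hydroxy member, 11.9 kcal/mol.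

Finally we check the geometry's own level. There the methyl member has a barrier of 41.0 kcal/mol in electronic energy above the minimum at the reactant end of the path at B3LYP-D3(BJ)/def2-SVP in the gas phase for the methyl member. The hydroxy member shows a barrier of 36.7 kcal/mol in electronic energy above the minimum at the reactant end of the path at B3LYP-D3(BJ)/def2-SVP in the gas phase for the hydroxy member.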